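The ring of atoms in which the bonds change has five members at the transition state of `Br[C:8]#[N+:4][O-:1].C[C:7](C)=[CH2:6]>>C[C:7]1(C)[C:8](Br)=[N:4][O:1][CH2:6]1`. Three of the five come from the nitrile oxide `[O-:1][N+:4]#[C:8]Br`: the oxygen O1, the nitrogen N4 and the carbon C8, which bears the bromine atom. The other two come from the alkene `[CH2:6]=[C:7](C)C`: the methylene end C6 and the carbon C7, which carries two methyl groups. As drawn, the nitrile oxide has a triple bond between C8 and N4, a positive formal charge on N4 and a negative formal charge on O1. Its chain of three heavy atoms therefore ends in C8 on one side and O1 on the other, and these two end atoms are the ones that meet the alkene. The alkene brings a double bond between C7 and C6. Reading across the arrow, the C8-C7 bond forms and the O1-C6 bond forms. The C8-N4 bond drops to a double bond, and the C7-C6 bond drops to a single bond. Each of the two multiple bonds thus gives up one bond, and two new single bonds appear in their place. Both formal charges are absent from the product as drawn. The bromine atom stays on C8, both methyl groups stay on C7, and every atom of the two molecules ends up in the one product. The pairing of the ends is also legible from the drawing: oxygen is joined to the methylene carbon, while C8 is joined to the carbon with the methyl groups, which now has four carbon neighbours. Walking round the product `C[C:7]1(C)[CH2:6][O:1][N:4]=[C:8]1Br` leads from O1 to C6, C7, C8 and N4, and back to O1.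

Each number in a solvent rests on single points at the gas-phase geometries, in electronic energy at B3LYP-D3(BJ)/def2-SVP, and is set against the gas phase; the barrier is counted from the complex of the two partners; up to 0.5 kcal/mol counts as about the same. For this step the calculation finds a barrier of 13.4 kcal/mol in the gas phase. For acetonitrile, the conductor-like model raises the barrier by 0.9 kcal/mol; SMD raises it by 0.3 kcal/mol: the second counts as about the same as in the gas phase. For toluene, the conductor-like model raises the barrier by 0.5 kcal/mol; SMD raises it by 0.2 kcal/mol: both count as about the same as in the gas phase. Acetonitrile and toluene leave the barrier about where the other does, 0.4 kcal/mol apart, both in the conductor-like model. Charges are IAO charges. The labelled atoms are the oxygen O1, the nitrogen N4 and the carbon C8 of the nitrile oxide with the methylene carbon C6 and the carbon C7 of the alkene, and at them the C8-C7 and O1-C6 bonds form, the C8-N4 bond drops to a double bond and the C7-C6 bond drops to a single bond. The labelled atoms bear 0.29 e less charge, whatever its sign, at the transition state than at the reactant end of the path. In every 100 steps computed alike whose labelled atoms bear over 0.10 e less charge, signs aside, at the transition state, acetonitrile in the conductor-like model lowers the barrier in 31, raises it in 34 and leaves it about the same in 35: this step belongs to the 34 with the higher barrier; in SMD acetonitrile leaves this step's barrier about the same.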